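`O=[C:5]1[CH2:2][CH:7]=[CH:9][C@H:6](c2ccc(C(F)(F)F)cc2)[O:4]1>>O=[C:5]=[O:4].FC(F)(F)c1ccc(/[CH:6]=[CH:9]\[CH:7]=[CH2:2])cc1`

`O=[C:5]1[CH2:2][CH:7]=[CH:9][C@H:6](C2CCC2)[O:4]1>>O=[C:5]=[O:4].C1CC(/[CH:6]=[CH:9]\[CH:7]=[CH2:2])C1`

The pair shown is made of two reactions of a single class: from left to right as drawn, a retro-hetero-Diels-Alder loss of carbon dioxide from a 3,6-dihydro-2-pyranone to a diene each time.

The single change between the two structures is the group on C6: an aryl ring with a trifluoromethyl group in the 4-(trifluoromethyl)phenyl member, a cyclobutyl ring in the cyclobutyl member. On the left-hand side of each reaction stands one molecule, a six-membered ring of the atoms C5, C2, C7, C9, C6 and O4, with a carbonyl oxygen outside the ring on C5 and a double bond between C7 and C9. On the right-hand side stand two molecules: carbon dioxide, built from C5, O4 and the carbonyl oxygen, and an open-chain diene with the carbon sequence C2, C7, C9, C6. The ring is cut at two places: C2-C5 breaks and C6-O4 breaks. O4-C5 rises to a double bond, C2-C7 rises to a double bond, C9-C6 rises to a double bond, and C7-C9 drops to a single bond. In both members the changed group is bonded directly to C6, an atom whose bonds change: on the left-hand side C6 is the ring carbon bonded to O4, and on the right-hand side it is the end of the diene opposite C2. In the 4-(trifluoromethyl)phenyl member the trifluoromethyl group stands para to the aryl carbon attached to C6.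

Right-hand side less left-hand side, taken between the separate, relaxed molecules of the two sides: that is either member's reaction energy; the four reaction energies are electronic energies, computed for the gas phase; the four numbers rest on the structures optimised at B3LYP-D3(BJ)/def2-SVP; a difference of 1.0 kcal/mol or less is too close to call; above that, the lower reaction energy is the more negative or less positive one.

At B3LYP/def2-SVP the 4-(trifluoromethyl)phenyl member shows a reaction energy of -6.8 kcal/mol, the cyclobutyl member one of -1.9 kcal/mol, so that the 4-(trifluoromethyl)phenyl member lies 4.9 kcal/mol lower.

Taken at B3LYP-D3(BJ)/def2-SVP, the reaction energy is -1.1 kcal/mol in the 4-(trifluoromethyl)phenyl member's case and 3.4 kcal/mol in the cyclobutyl member's: a difference of 4.5 kcal/mol, and the 4-(trifluoromethyl)phenyl member lies lower.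

Subtracting the 4-(trifluoromethyl)phenyl member's reaction energy from the cyclobutyl member's gives the energy of a formal exchange: the cyclobutyl member's reaction forwards, the 4-(trifluoromethyl)phenyl member's backwards.

The 4-(trifluoromethyl)phenyl member's reaction energy shifts by +5.7 kcal/mol between B3LYP/def2-SVP and B3LYP-D3(BJ)/def2-SVP; the cyclobutyl member's shifts by +5.3 kcal/mol; the difference was +4.9 kcal/mol and becomes +4.5 kcal/mol: a change of 0.4 kcal/mol.

For this class the count runs over 387 pairs, which draw on 306 reactions: a pair's difference changes by a median of 0.4 kcal/mol, against 4.5 kcal/mol for a reaction energy alone, both as sizes; in eight pairs out of ten the change is 0.9 kcal/mol or less; ranking is possible at B3LYP/def2-SVP for 276 pairs: at B3LYP-D3(BJ)/def2-SVP the ranking comes out the same in 258, opposite in none, too close to call in 18; this pair is part of that count.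

Looking ahead to the next pair of this class, no correction is applied: the difference at B3LYP/def2-SVP is taken over at B3LYP-D3(BJ)/def2-SVP, and eight times out of ten that misses by 0.9 kcal/mol or less; the ranking is kept in 258 of 276 ranked pairs; for a single reaction energy the median shift is 4.5 kcal/mol, two times the difference's 0.4 kcal/mol or more; the accuracy of either level is not what these counts test.

The rule, applied to this pair, misses by 0.4 kcal/mol, within the 0.9 kcal/mol allowed; the 4-(trifluoromethyl)phenyl member stays the lower member, at B3LYP/def2-SVP and at B3LYP-D3(BJ)/def2-SVP.

How often such an estimate holds was counted on some computed cases of the class; for further cases it may hold less often.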